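This case opens with the frontier orbital energies of the two partners in `O=[C:9]=[C:4](Cl)Cl.C[C:7]#[C:8]C1CCCC1>>C[C:7]1=[C:8](C2CCCC2)[C:9](=O)[C:4]1(Cl)Cl`, where partner A is `O=[C:9]=[C:4](Cl)Cl`, which bears C4 and C9, and partner B is `C[C:7]#[C:8]C1CCCC1`, which bears C7 and C8. For partner A the calculation places the HOMO of partner A at -6.5 eV at B3LYP-D3(BJ)/def2-SVP and the LUMO of partner A at -2.6 eV at B3LYP-D3(BJ)/def2-SVP. Partner B has the HOMO of partner B at -6.7 eV at B3LYP-D3(BJ)/def2-SVP and the LUMO of partner B at 1.0 eV at B3LYP-D3(BJ)/def2-SVP. Which filled orbital faces the closer empty one? Across the pair, the gap from the HOMO of partner A to the LUMO of partner B at B3LYP-D3(BJ)/def2-SVP, 7.6 eV, is larger than the gap from the HOMO of partner B to the LUMO of partner A at B3LYP-D3(BJ)/def2-SVP, 4.1 eV.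

As drawn, from left to right, this step is a [2+2] cycloaddition of a ketene with an alkyne to a cyclobutenone.

The drawing sets out what has to change. In partner A, C9 carries the oxygen through a double bond, a second double bond joins it to C4, and C4 bears two chlorine atoms. In partner B, C8-C7 is a triple bond with a methyl group on C7 and a cyclopentyl ring on C8. Two bonds form, C4-C7 and C9-C8. C4-C9 drops to a single bond, and the drawn product has C8-C7 as a double bond. Do the two new bonds advance at one pace, and where between reactant and product does the saddle point lie?

For what comes next, the bond orders are of Wiberg's kind, in the IAO basis and the charges are IAO charges, at B3LYP-D3(BJ)/def2-SVP. The optimised structure has C4-C7 at 2.83 Å and C9-C8 at 1.75 Å at the transition state. In bond order, the bond order of C4-C7 at the transition state, 0.10, is smaller than that of C9-C8, 0.53. Of the two new bonds, at the transition state, C9-C8 is further along than C4-C7: C4-C7 has made 10% of its change in bond order at the transition state, while C9-C8 has made 52% of its change in bond order. Across the pair, on average the two forming bonds stand at 31% of their change in bond order, and the transition state is early. The saddle point has a single imaginary frequency of 114i cm-1, and C9-C8 makes up 95% of the stretching of the two forming bonds in the imaginary mode.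

Which partner supplies the electrons? Here partner B has given up 0.34 e of charge at the transition state, and partner A has taken up 0.34 e of charge at the transition state.

How high is the climb? Unless something else is named, barriers are counted from the complex of the two partners and given in enthalpy, in the gas phase, at ωB97M-V/def2-TZVP//B3LYP-D3(BJ)/def2-SVP. The calculation arrives at a barrier of 13.7 kcal/mol above the complex of the two partners, in enthalpy at ωB97M-V/def2-TZVP//B3LYP-D3(BJ)/def2-SVP in the gas phase. What does it cost to bend each partner into shape? On this point, the electronic distortion energy of partner A at B3LYP-D3(BJ)/def2-SVP in the gas phase, 26.6 kcal/mol, is larger than that of partner B, 6.8 kcal/mol. The energy balance at the saddle point is a separate account, in which the 26.6 kcal/mol of electronic energy to distort partner A, the 6.8 kcal/mol of electronic energy to distort partner B and the electronic interaction energy of -30.0 kcal/mol between them add up to the barrier of 3.4 kcal/mol in electronic energy above the separated molecules at B3LYP-D3(BJ)/def2-SVP in the gas phase.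

Where does the step end? The path closes with a -52.8 kcal/mol reaction energy between the minima at the two ends of the path, in enthalpy at ωB97M-V/def2-TZVP//B3LYP-D3(BJ)/def2-SVP in the gas phase.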